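The bonds to make and break stand, atom by atom, in the reaction as drawn: `[CH2:8]=[O+:2][O-:9].CS[C:5](C)=[CH2:4]>>CS[C@:5]1(C)[O:9][O:2][CH2:8][CH2:4]1`. As drawn, from left to right, this step is a 1,3-dipolar cycloaddition of a carbonyl oxide to an alkene. The new bonds on the product side are C8-C4 and O9-C5. C8-O2 drops to a single bond, and C4-C5 drops to a single bond. On the left stands the carbonyl oxide: its methylene carbon C8 is double-bonded to O2, which carries the formal positive charge and is bonded to O9, which carries the formal negative charge. Its partner is an alkene with a methylene end, C4, and a substituted end, C5, which bears a methyl group and a methylthio group. On the right stands one neutral molecule, a five-membered ring of C5, O9, O2, C8 and C4, with its two oxygens side by side. C5 is a stereocentre in the product as drawn. Electronic energies in the gas phase are used throughout; reaction energies are differences between the separate, relaxed molecules of the two sides; the geometries come from B3LYP-D3(BJ)/def2-SVP and stay the same at both levels. The reaction energy of this step is -65.0 kcal/mol at B3LYP/def2-SVP, -70.0 kcal/mol at B3LYP-D3(BJ)/def2-SVP: a shift of -5.0 kcal/mol. Among the 241 steps counted for this class, the median shift is -5.2 kcal/mol, with eight of ten between -6.5 kcal/mol and -4.5 kcal/mol; among those counted, this step lies inside that span. For a further step of this class, the reaction energy at B3LYP-D3(BJ)/def2-SVP is estimated as the one at B3LYP/def2-SVP less 5.2 kcal/mol, with a margin of 1.3 kcal/mol, as far as that span reaches from the median; it is the shift's spread that the margin measures: how near either level comes to the true value is another matter. Worked on this step, -65.0 kcal/mol less 5.2 kcal/mol makes -70.2 kcal/mol; the calculation at B3LYP-D3(BJ)/def2-SVP has -70.0 kcal/mol, a gap of 0.2 kcal/mol, inside the margin.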